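`C=CC[N+:8](=[CH2:1])[O-:4].CC(=O)O[CH:6]=[CH2:7]>>C=CC[N:8]1[CH2:1][CH2:7][C@H:6](OC(C)=O)[O:4]1`

`C=CC[N+:8](=[CH2:1])[O-:4].C1CC1[CH:6]=[CH2:7]>>C=CC[N:8]1[CH2:1][CH2:7][C@@H:6](C2CC2)[O:4]1`

Taken from left to right as drawn, the one reaction is a 1,3-dipolar cycloaddition of a nitrone to an alkene and so is the other.

Notes to self. Both members start from the same nitrone: C1 is a methylene end double-bonded to N8, N8 bears a positive formal charge and an allyl group, and O4 is singly bonded to N8 with a negative formal charge. Its partner on the left-hand side of both members is an alkene with one group on it: C7 is the bare methylene end, C6 the carbon that bears the group. The right-hand side of each member is one neutral molecule with a five-membered ring, running N8, C1, C7, C6, O4 and back to N8. C1-C7 and O4-C6 are the new bonds, two that the left-hand side lacks. C1-N8 drops to a single bond. C7-C6 drops to a single bond. The formal charges on N8 and O4 are gone. Now the one change. The acetoxy member has an acetoxy group on C6, joined through its ester oxygen; the cyclopropyl member has a cyclopropyl group on C6, joined through a ring carbon. On both sides that group stands directly on C6, an atom whose bonds change, and on the right-hand side C6 is the ring carbon bonded to O4.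

Only the level changes; the reaction energies stay electronic and in the gas phase; both reaction energies are defined alike: the difference between the separate, relaxed molecules of the two sides, with the left-hand side subtracted; reaction energies are ranked with their signs, the more negative being the lower, and not ranked at 1.0 kcal/mol or less apart; at neither level is a structure relaxed again: reactants and products stand as optimised at B3LYP-D3(BJ)/def2-SVP.

At M06-2X/def2-TZVP the acetoxy member shows a reaction energy of -39.7 kcal/mol, the cyclopropyl member one of -34.3 kcal/mol; the acetoxy member's reaction energy is the lower of the two, by 5.4 kcal/mol.

Taken at ωB97M-V/def2-TZVP, the reaction energy is -41.5 kcal/mol in the acetoxy member's case and -35.7 kcal/mol in the cyclopropyl member's; the acetoxy member's reaction energy is the lower of the two, by 5.8 kcal/mol.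

The cyclopropyl member's reaction energy less the acetoxy member's equals the energy of an exchange on paper, in which the cyclopropyl member's reaction runs forwards and the acetoxy member's backwards.

Between M06-2X/def2-TZVP and ωB97M-V/def2-TZVP the shifts in reaction energy are -1.8 kcal/mol for the acetoxy member, -1.4 kcal/mol for the cyclopropyl member; the difference was +5.4 kcal/mol and becomes +5.8 kcal/mol: a change of 0.4 kcal/mol.

The count for this class covers 278 pairs built from 342 reactions: the median sizes are 1.5 kcal/mol for the shift of a reaction energy and 0.4 kcal/mol for the change of a difference; in eight pairs out of ten the change stays at 0.6 kcal/mol or less; for the 182 pairs that can be ranked at M06-2X/def2-TZVP, the ranking at ωB97M-V/def2-TZVP is the same in 168, reversed in none and too close to call in 14; that count includes this pair.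

For a pair of the class that was not counted, the difference at M06-2X/def2-TZVP is kept as the estimate at ωB97M-V/def2-TZVP, with 0.6 kcal/mol either way covering eight cases out of ten; in 168 of the 182 ranked pairs the lower member stays the same; for a single reaction energy the median shift is 1.5 kcal/mol, two times the difference's 0.4 kcal/mol or more; what is measured is the change of level, not the error of either level.

This pair: a change of 0.4 kcal/mol in the difference, within the 0.6 kcal/mol that covers eight pairs in ten; the ranking is the same both times: the acetoxy member lies lower at M06-2X/def2-TZVP and at ωB97M-V/def2-TZVP.

How often such an estimate holds was counted on some computed cases of the class; for further cases it may hold less often.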